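One molecule is `c1ccc([C:9]#[N+:7][S-:8])cc1`, a chain of three atoms in which C9 carries a phenyl group, N7 carries a formal positive charge and S8 carries a formal negative charge. The other is `C[C:1]1=[CH:4]C1`. It is a ring of three carbons with one double bond. C1 and C4 are the two ends of that double bond: C1 bears the methyl group, C4 bears one hydrogen, and the remaining ring carbon, a methylene, is joined to both.

The two ends of the chain, C9 and S8, must each find one end of the double bond, and there are two ways of pairing them. In the path named methyl-bearing carbon at carbon, drawn as `c1ccc([C:9]#[N+:7][S-:8])cc1.C[C:1]1=[CH:4]C1>>C[C@:1]12C[C@H:4]1[S:8][N:7]=[C:9]2c1ccccc1`, C9-C1 forms and S8-C4 forms, giving `C[C@]12C[C@H]1SN=C2c1ccccc1`. In the path named methyl-bearing carbon at sulfur, drawn as `c1ccc([C:9]#[N+:7][S-:8])cc1.C[C:1]1=[CH:4]C1>>C[C@@:1]12C[C@@H:4]1[C:9](c1ccccc1)=[N:7][S:8]2`, C9-C4 forms and S8-C1 forms, giving `C[C@@:1]12C[C@@H:4]1[C:9](c1ccccc1)=[N:7][S:8]2`. Each product is drawn with a three-membered ring fused to a five-membered ring that holds one sulfur and one nitrogen. In both, C1-C4 drops to a single bond and N7-C9 drops from a triple to a double bond. The two pairings differ in which groups meet: one joins the phenyl-bearing carbon directly to the methyl-bearing carbon, and the other places sulfur on the methyl-bearing carbon.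

What might one anticipate from the structures alone? The forecaster reasoned that sulfur would be the nucleophilic end of the chain and that C9 would be its electrophilic end. It reasoned that the methyl group would push occupied-orbital amplitude onto C4 and would leave the larger empty-orbital amplitude on C1. The forecaster argued that C9 would seek C4 and that sulfur would seek C1. It expected that joining C9 to C1 would bring the phenyl and methyl groups close, and that the long bond to sulfur would be more tolerant at the methyl-bearing carbon. The forecaster expected that the methyl-bearing carbon at sulfur path would have the lower barrier. It guessed a clear gap between the two barriers, and it reasoned that the reactive ring would flatten the selectivity.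

Unless something else is named, barriers are counted from the separated molecules and given in electronic energy, in the gas phase, at ωB97M-V/def2-TZVP//B3LYP-D3(BJ)/def2-SVP. On the order of the two barriers, the blind forecast that the methyl-bearing carbon at sulfur path would have the lower barrier holds: the barrier in electronic energy above the separated molecules at ωB97M-V/def2-TZVP//B3LYP-D3(BJ)/def2-SVP in the gas phase on the methyl-bearing carbon at carbon path, 6.9 kcal/mol, is higher than that on the methyl-bearing carbon at sulfur path, 5.7 kcal/mol. The blind forecast of 2.5 kcal/mol for the gap by which the methyl-bearing carbon at sulfur path would lie below the other, both barriers taken in electronic energy above the separated molecules at ωB97M-V/def2-TZVP//B3LYP-D3(BJ)/def2-SVP in the gas phase, came out 1.3 kcal/mol too large, which counts as a hit.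

How far apart do the reacting atoms stand at the top of each path? Take the pairing of C9 with C1: the optimised saddle point has C9-C1 at 2.39 Å and S8-C4 at 2.75 Å at the transition state of the methyl-bearing carbon at carbon path. Distances alone leave open how far each bond has come, and a measure is needed: by bond order is meant the Wiberg bond order in the IAO basis, at B3LYP-D3(BJ)/def2-SVP. On that measure, at the transition state of the methyl-bearing carbon at carbon path, S8-C4 and C9-C1 are about equally far along. In the other pairing, of C9 with C4, the optimised saddle point has C9-C4 at 2.34 Å and S8-C1 at 2.87 Å at the transition state of the methyl-bearing carbon at sulfur path.

Setting the two saddle points beside each other, the transition state is early in both paths. The two paths are about the same in the mean share of their change in bond order that the two forming bonds have made and the synchronicity, all at the transition state.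

Now the energies can be stated as a difference. The barrier in electronic energy above the separated molecules at ωB97M-V/def2-TZVP//B3LYP-D3(BJ)/def2-SVP in the gas phase of the methyl-bearing carbon at sulfur path lies 1.2 kcal/mol below that of the methyl-bearing carbon at carbon path. The methyl-bearing carbon at sulfur path is favoured over the methyl-bearing carbon at carbon path, of the paths computed. This statement concerns computed saddle points and the separated molecules, and it stays within them.

Two comparisons remain, and the reader can weigh them directly. At the product side, the reaction energy in electronic energy between the separate, relaxed molecules of the two sides at ωB97M-V/def2-TZVP//B3LYP-D3(BJ)/def2-SVP in the gas phase on the methyl-bearing carbon at carbon path, -75.8 kcal/mol, is higher than that on the methyl-bearing carbon at sulfur path, -77.3 kcal/mol. The remaining comparison concerns the same two saddle points: the barrier in electronic energy above the separated molecules at B3LYP-D3(BJ)/def2-SVP in the gas phase on the methyl-bearing carbon at carbon path, 3.2 kcal/mol, is higher than that on the methyl-bearing carbon at sulfur path, 1.9 kcal/mol.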